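How far along its path does the saddle point of this step lie, and does that go with the other steps of its class?

Let us begin at the reactant end of the path, before any bond has started to change, and read the structures slowly. The reaction as drawn is `CC/[CH:1]=[C:6](/C(=[OH+])[CH:5]=[CH2:3])C(F)(F)F>>CC[C@H:1]1[CH2:3][CH+:5]C(O)=[C:6]1C(F)(F)F`. As drawn, from left to right, this step is a Nazarov cyclisation.

The reactant, `[CH2:3]=[CH:5]C(=[OH+])/[C:6](=[CH:1]/CC)C(F)(F)F`, is a cation. Its formal positive charge stands on the oxygen, which carries one hydrogen and is double-bonded to a carbon that has no label. Read outward from that carbon and you find two arms. One arm is C5 and C3, joined by a double bond: C5 carries one hydrogen, and C3 is a methylene end with two hydrogens. The other arm is C6 and C1, also joined by a double bond. C6 carries the trifluoromethyl group and no hydrogen, while C1 carries one hydrogen and an ethyl group. Together the arms and the oxygen-bearing carbon make an open chain of five carbons, in the order C3, C5, the oxygen-bearing carbon, C6, C1, with C3 and C1 at its two ends.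

Now look at the product, `CC[C@H:1]1[CH2:3][CH+:5]C(O)=[C:6]1C(F)(F)F`. The two ends of the chain are bonded to each other, and the five carbons make one five-membered ring. So what has to change? C3-C1 forms, and it is the one new bond of the step. C3-C5 drops to a single bond. C6-C1 drops to a single bond. Nothing breaks outright.

Go round the product ring and check each atom. C3 is now a ring methylene, bonded to C1 and C5. C1 still carries its ethyl group and its hydrogen, and it is drawn as a stereocentre. C5 carries one hydrogen. The oxygen-bearing carbon now holds a hydroxyl group and is drawn with a double bond to C6, and C6 keeps the trifluoromethyl group. The formal positive charge stands on the oxygen at the reactant end and on C5 at the product end.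

Counted from the minimum at the reactant end of the path, the energies are electronic, at B3LYP-D3(BJ)/def2-SVP in the gas phase; how far a bond has come is measured by the share made of its change in Wiberg bond order from end to end of the path. 17.6 kcal/mol is the barrier, +1.2 kcal/mol the reaction energy. The saddle point has C3-C1 at 2.03 Å (bond order 0.47). The forming bond has come 46% of its way at the saddle point; the 134 steps of its class computed alike show a median of 40%, eight of ten between 33% and 50%: this step lies inside that span. These steps split at their median reaction energy, -5.8 kcal/mol: the half with the lower reaction energies has its saddle points at a median of 36%, the other half at 46%: in this class the bonds have come less far at the saddle points of the steps with the lower reaction energies; this step is of the half with the higher reaction energies. Three classes computed alike, in the order of their median reaction energies, each with that median and with the median of how far the bonds have come at its saddle points: an intramolecular Diels-Alder reaction, 342 steps: -36.4 kcal/mol, 35%; a 1,3-dipolar cycloaddition of a diazo compound to an imine, 53 steps: -14.6 kcal/mol, 37%; this step's class, 134 steps: -5.8 kcal/mol, 40%. A next step of this step's class has 10 points to allow for around the class's median: eight of ten or more of its steps keep within that; less far the lower that next step's reaction energy.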